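`C/[CH:5]=[C:8](C)\[N:6]=[CH:3]\O`

The bonds to be made and broken lie among C3, C5, N6 and C8 in `C/[CH:5]=[C:8](C)\[N:6]=[CH:3]\O>>C[CH:5]1[C:8](C)=[N:6][CH:3]1O`. The steps of one class all share one pattern of changing bonds between the same elements; in this step a carbon-carbon bond forms, a carbon-nitrogen single bond becomes a double bond, a carbon-carbon double bond becomes a single bond and a carbon-nitrogen double bond becomes a single bond; the members are steps that start from one molecule, taken from a public data set and computed anew. The class takes in which changing bonds share an atom and leaves out all else in a structure; in size the members go up to 10 non-hydrogen atoms.

The starting molecule is an open chain with two double bonds, and the reacting atoms run along it as C5, C8, N6, C3. C5 carries one hydrogen and a methyl group. C8 carries a second methyl group and no hydrogen. N6 carries nothing beyond its two neighbours in the chain. C3, at the other end, carries one hydrogen and a hydroxyl group, with the oxygen joined directly to the carbon of the carbon-nitrogen double bond. C5 and C3 are the two atoms that have to meet, and C3-C5 forms between them. C8-C5 drops to a single bond, C3-N6 drops to a single bond, and C8-N6 rises to a double bond. The product is a four-membered ring of three carbons and one nitrogen, closed by the new C3-C5 bond, with its one double bond running from C8 to N6. C3 and C5 are now saturated ring carbons, and each bears four different groups.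

Electronic energies in the gas phase, barriers from the minimum at the reactant end of the path; both levels on geometries from B3LYP-D3(BJ)/def2-SVP. 39.5 kcal/mol at B3LYP/def2-SVP, 39.3 kcal/mol at B3LYP-D3(BJ)/def2-SVP: this step's barrier moves by -0.2 kcal/mol between the two. In its class, 289 steps computed alike, the same change comes to -0.3 kcal/mol in the median and to between -0.8 kcal/mol and +0.1 kcal/mol in eight of ten: this step lies inside that span. A small median move, -0.3 kcal/mol: the allowance is what to mind; for a next step computed alike expect the barrier at B3LYP-D3(BJ)/def2-SVP within 0.5 kcal/mol of its barrier at B3LYP/def2-SVP plus the class's median: of the steps counted, eight of ten or more bear that out. For this step the sum of 39.5 kcal/mol and the median is 39.2 kcal/mol; the barrier at B3LYP-D3(BJ)/def2-SVP is 39.3 kcal/mol, 0.1 kcal/mol away, within the allowance; without the median the distance is 0.2 kcal/mol. This step is one of the 289 steps counted.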